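Groups first. I take the step as drawn: `N#C[C:4]#[N+:2][O-:3].N#C/[CH:6]=[CH:8]/C(F)(F)F>>N#C[C:4]1=[N:2][O:3][C@@H:6](C#N)[C@@H:8]1C(F)(F)F`. A cyano group sits on C4, and C4 is joined to N2. N2 carries a formal positive charge and O3, at the end of that chain, a formal negative one. In the alkene a cyano group sits on C6 and a trifluoromethyl group on C8. Now I pair the atoms. C4-C8 forms, so C4 meets the carbon bearing the trifluoromethyl group. O3-C6 forms, so O3 meets the carbon bearing the cyano group. These two bonds close a five-membered ring of C4, N2, O3, C6 and C8 in the drawn product. C8-C6 drops to a single bond. C4-N2 is drawn triple on the left and double on the right. That settles the drawing.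

The step drawn here, read from left to right, is a 1,3-dipolar cycloaddition of a nitrile oxide to an alkene.

Now the geometries. The saddle point and the minima on both sides were optimised at B3LYP-D3(BJ)/def2-SVP, and every other level is a single point on those geometries. Two questions are open. How high is the barrier? How far does that number differ from level to level? I fix my convention before I write down any energy. Barriers are counted from the separated molecules; unless something else is named they are given in electronic energy, in the gas phase, at B3LYP-D3(BJ)/def2-SVP.

My reference comes from the geometry's own level. The calculation gives a 10.5 kcal/mol barrier in electronic energy above the separated molecules at B3LYP-D3(BJ)/def2-SVP in the gas phase. For the whole step I note a reaction energy of -34.0 kcal/mol in electronic energy between the separate, relaxed molecules of the two sides at B3LYP-D3(BJ)/def2-SVP in the gas phase. I keep both numbers in hand.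

I change only the basis set now. What comes out for this saddle point? On those geometries I get an 8.6 kcal/mol barrier in electronic energy above the separated molecules at B3LYP-D3(BJ)/6-31G(d)//B3LYP-D3(BJ)/def2-SVP in the gas phase. The step carries a reaction energy of -38.1 kcal/mol in electronic energy between the separate, relaxed molecules of the two sides at B3LYP-D3(BJ)/6-31G(d)//B3LYP-D3(BJ)/def2-SVP in the gas phase. In electronic energy in the gas phase, the change from B3LYP-D3(BJ)/def2-SVP to B3LYP-D3(BJ)/6-31G(d)//B3LYP-D3(BJ)/def2-SVP lowers the barrier, counted from the separated molecules, by 1.9 kcal/mol.

I take the next basis set. What comes out here? On the same geometries I get a 13.9 kcal/mol barrier in electronic energy above the separated molecules at B3LYP-D3(BJ)/def2-TZVP//B3LYP-D3(BJ)/def2-SVP in the gas phase. I write down a reaction energy of -29.5 kcal/mol in electronic energy between the separate, relaxed molecules of the two sides at B3LYP-D3(BJ)/def2-TZVP//B3LYP-D3(BJ)/def2-SVP in the gas phase for the step. In electronic energy in the gas phase, the change from B3LYP-D3(BJ)/def2-SVP to B3LYP-D3(BJ)/def2-TZVP//B3LYP-D3(BJ)/def2-SVP raises the barrier, counted from the separated molecules, by 3.3 kcal/mol.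

Now I change the functional. What does the next level give? I get a 13.3 kcal/mol barrier in electronic energy above the separated molecules at PBE0-D3(BJ)/def2-TZVP//B3LYP-D3(BJ)/def2-SVP in the gas phase. Beside it I note a reaction energy of -38.2 kcal/mol in electronic energy between the separate, relaxed molecules of the two sides at PBE0-D3(BJ)/def2-TZVP//B3LYP-D3(BJ)/def2-SVP in the gas phase. In electronic energy in the gas phase, the change from B3LYP-D3(BJ)/def2-SVP to PBE0-D3(BJ)/def2-TZVP//B3LYP-D3(BJ)/def2-SVP raises the barrier, counted from the separated molecules, by 2.7 kcal/mol.

One more functional remains, with two basis sets. I start with the first of the pair. Here I get a 13.1 kcal/mol barrier in electronic energy above the separated molecules at M06-2X/6-31G(d)//B3LYP-D3(BJ)/def2-SVP in the gas phase. The step carries a reaction energy of -46.7 kcal/mol in electronic energy between the separate, relaxed molecules of the two sides at M06-2X/6-31G(d)//B3LYP-D3(BJ)/def2-SVP in the gas phase. In electronic energy in the gas phase, the change from B3LYP-D3(BJ)/def2-SVP to M06-2X/6-31G(d)//B3LYP-D3(BJ)/def2-SVP raises the barrier, counted from the separated molecules, by 2.5 kcal/mol.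

I finish with the second of the pair. The computed values are a 15.7 kcal/mol barrier in electronic energy above the separated molecules at M06-2X/6-311+G(d,p)//B3LYP-D3(BJ)/def2-SVP in the gas phase and a reaction energy of -41.6 kcal/mol in electronic energy between the separate, relaxed molecules of the two sides at M06-2X/6-311+G(d,p)//B3LYP-D3(BJ)/def2-SVP in the gas phase. In electronic energy in the gas phase, the change from B3LYP-D3(BJ)/def2-SVP to M06-2X/6-311+G(d,p)//B3LYP-D3(BJ)/def2-SVP raises the barrier, counted from the separated molecules, by 5.1 kcal/mol.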